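Notes on one pair. The methyl member: `C/[N+:3]([CH2-:9])=[CH:5]/C#N.C[CH:8]=[CH2:2]>>C[N:3]1[CH2:9][C@@H:8](C)[CH2:2][C@@H:5]1C#N`. The acetoxy member: `C/[N+:3]([CH2-:9])=[CH:5]/C#N.CC(=O)O[CH:8]=[CH2:2]>>CC(=O)O[C@H:8]1[CH2:9][N:3](C)[C@H:5](C#N)[CH2:2]1`. Taken from left to right as drawn, each of the two reactions is a 1,3-dipolar cycloaddition of an azomethine ylide to an alkene.

One thing differs between the two structures: the group on C8, a methyl group in the methyl member and an acetoxy group in the acetoxy member. Left-hand side, both members: two molecules. One is the azomethine ylide, with a formal plus on N3 and a formal minus on the methylene end C9. The other is the alkene, whose double bond joins C8 to the terminal carbon C2. Right-hand side, both members: one neutral molecule, a five-membered ring with one nitrogen. Its ring atoms are N3, C9, C8, C2 and C5. New on the right are C5-C2 and C9-C8, so two bonds form. C2-C8 drops to a single bond. The ylide's carbon-nitrogen double bond is a single bond on the right, and both formal charges are gone. The changed group sits on C8 on each side, directly on an atom whose bonds change. On the left C8 is an alkene carbon; on the right it is a ring carbon bonded to C9 and C2. The methyl group is attached to C8 through its carbon, the acetoxy group through its oxygen.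

The four numbers rest on the structures optimised at B3LYP-D3(BJ)/def2-SVP, on which the harmonic frequencies are computed at the same level; neither the level nor the medium changes: each number is a reaction energy at B3LYP-D3(BJ)/def2-SVP in the gas phase; lower means further towards the negative; at 1.0 kcal/mol or less apart, two reaction energies are too close to call; both reaction energies are defined alike: the difference between the separate, relaxed molecules of the two sides, with the left-hand side subtracted; a molecule's zero-point-corrected energy takes in, beside the electronic energy, the energy that its harmonic vibrations keep at absolute zero. In electronic energy the reaction energy of the methyl member is -56.6 kcal/mol and that of the acetoxy member -57.5 kcal/mol: too close to call, the difference being 0.9 kcal/mol. In the zero-point-corrected energy, -51.2 kcal/mol is computed as the reaction energy of the methyl member, -52.3 kcal/mol as that of the acetoxy member; the acetoxy member's reaction energy is the lower of the two, by 1.1 kcal/mol. The difference, the acetoxy member's reaction energy less the methyl member's, is what a formal exchange would cost or give: the acetoxy member's reaction forwards together with the methyl member's backwards. The methyl member's reaction energy shifts by +5.4 kcal/mol between electronic energy and the zero-point-corrected energy; the acetoxy member's shifts by +5.2 kcal/mol; that takes the difference from -0.9 kcal/mol to -1.1 kcal/mol: a change of 0.2 kcal/mol. Within the class (381 counted pairs from 354 reactions), 0.3 kcal/mol is the median size of a difference's change, 5.2 kcal/mol that of a reaction energy's shift; in eight pairs out of ten the change is 0.6 kcal/mol or less; of 298 pairs with a lower member in electronic energy, that member is still the lower in the zero-point-corrected energy in 289, the other one in none, and the call is too close in 9; this pair is one of the pairs counted for the class. If a pair is a new one of this class, no correction is applied: the difference in electronic energy is taken over in the zero-point-corrected energy, and eight times out of ten that misses by 0.6 kcal/mol or less; the ranking is kept in 289 of 298 ranked pairs; a difference changes by 0.3 kcal/mol in the median, a reaction energy on its own shifts by 5.2 kcal/mol: at least twice as much; the accuracy of the harmonic treatment is not what these counts test. This pair: a change of 0.2 kcal/mol in the difference, within the 0.6 kcal/mol that covers eight pairs in ten; the call is too close in electronic energy; in the zero-point-corrected energy the lower reaction energy belongs to the acetoxy member.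

How often such an estimate holds was counted on some computed cases of the class; for further cases it may hold less often.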